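Right, take the bonds: in `c1ccc([N+:6](=[CH2:5])[O-:1])cc1.c1coc(C[C:4]#[CH:3])n1>>c1ccc([N:6]2[CH2:5][C:4](Cc3ncco3)=[CH:3][O:1]2)cc1` you have to make C5-C4 and O1-C3. What has to be broken? As drawn, no bond goes outright, yet C5-N6 drops to a single bond and the triple bond C4-C3 drops to a double bond. On the left, N6 carries a formal plus charge and O1 a formal minus charge; on the right, both are neutral. The new ring holds O1, N6, C5, C4 and C3, with the phenyl ring still on N6 and the methylene arm still on C4. As drawn, from left to right, this step is a 1,3-dipolar cycloaddition of a nitrone to an alkyne.

All of that you can read off the drawing; the energy you cannot. The calculation located the saddle point, where the reacting atoms form a ring of five atoms, at B3LYP-D3(BJ)/def2-SVP, and the minima on both sides at that same level. Every other level you meet today is a single point on those structures. So how far does the barrier differ from one level to the next, and in which direction? How high is it at each level? And what of the reaction energy? Here the level is B3LYP-D3(BJ)/def2-SVP in the gas phase, energies are told in electronic energy and a barrier is measured from the separated molecules, save where something else is named.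

Start with the shifts, one level at a time. From B3LYP-D3(BJ)/def2-SVP to B3LYP/def2-SVP//B3LYP-D3(BJ)/def2-SVP the barrier, counted from the separated molecules, rises by 10.5 kcal/mol; both barriers are in electronic energy in the gas phase. Now change the method and the basis set together: from B3LYP-D3(BJ)/def2-SVP to M06-2X/6-31G(d)//B3LYP-D3(BJ)/def2-SVP the barrier, counted from the separated molecules, rises by 2.9 kcal/mol; both barriers are in electronic energy in the gas phase. Which way does the next level go? From B3LYP-D3(BJ)/def2-SVP to ωB97X-D/6-311+G(d,p)//B3LYP-D3(BJ)/def2-SVP the barrier, counted from the separated molecules, rises by 5.9 kcal/mol; both barriers are in electronic energy in the gas phase. Two levels remain, and their names differ only in the basis set. From B3LYP-D3(BJ)/def2-SVP to PBE0-D3(BJ)/def2-TZVP//B3LYP-D3(BJ)/def2-SVP the barrier, counted from the separated molecules, rises by 3.4 kcal/mol; both barriers are in electronic energy in the gas phase. The final one keeps the basis set of the starting level: from B3LYP-D3(BJ)/def2-SVP to PBE0-D3(BJ)/def2-SVP//B3LYP-D3(BJ)/def2-SVP the barrier, counted from the separated molecules, falls by 1.2 kcal/mol; both barriers are in electronic energy in the gas phase.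

So what are the barriers themselves? Begin where the structures were found: the calculation gives a 2.4 kcal/mol barrier at B3LYP-D3(BJ)/def2-SVP in the gas phase, in electronic energy, above the separated molecules. In the same order of levels, next comes a 12.9 kcal/mol barrier at B3LYP/def2-SVP//B3LYP-D3(BJ)/def2-SVP in the gas phase, in electronic energy, above the separated molecules. Then you have a 5.3 kcal/mol barrier at M06-2X/6-31G(d)//B3LYP-D3(BJ)/def2-SVP in the gas phase, in electronic energy, above the separated molecules. The level that follows brings an 8.3 kcal/mol barrier at ωB97X-D/6-311+G(d,p)//B3LYP-D3(BJ)/def2-SVP in the gas phase, in electronic energy, above the separated molecules. Now the pair with the shared name: the first of them yields a 5.8 kcal/mol barrier at PBE0-D3(BJ)/def2-TZVP//B3LYP-D3(BJ)/def2-SVP in the gas phase, in electronic energy, above the separated molecules. For the second you get two figures, a 1.2 kcal/mol barrier at PBE0-D3(BJ)/def2-SVP//B3LYP-D3(BJ)/def2-SVP in the gas phase, in electronic energy, above the separated molecules and an 11.3 kcal/mol barrier at PBE0-D3(BJ)/def2-SVP//B3LYP-D3(BJ)/def2-SVP in the gas phase, in electronic energy, above the complex of the two partners. The depth of the complex is no sharp number here: in a double-zeta basis close partners borrow each other's basis functions, and that lowers both the complex and the transition state by a few kcal/mol against the separated molecules.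

What about the product side? Go through the levels once more, from the top. The structures' own level yields a reaction energy of -56.1 kcal/mol at B3LYP-D3(BJ)/def2-SVP in the gas phase, in electronic energy, between the separate, relaxed molecules of the two sides. Next stands a reaction energy of -50.0 kcal/mol at B3LYP/def2-SVP//B3LYP-D3(BJ)/def2-SVP in the gas phase, in electronic energy, between the separate, relaxed molecules of the two sides. Then you have a reaction energy of -59.3 kcal/mol at M06-2X/6-31G(d)//B3LYP-D3(BJ)/def2-SVP in the gas phase, in electronic energy, between the separate, relaxed molecules of the two sides. The level that follows brings a reaction energy of -53.5 kcal/mol at ωB97X-D/6-311+G(d,p)//B3LYP-D3(BJ)/def2-SVP in the gas phase, in electronic energy, between the separate, relaxed molecules of the two sides. The pair at the end opens with a reaction energy of -57.1 kcal/mol at PBE0-D3(BJ)/def2-TZVP//B3LYP-D3(BJ)/def2-SVP in the gas phase, in electronic energy, between the separate, relaxed molecules of the two sides. And it closes with a reaction energy of -64.1 kcal/mol at PBE0-D3(BJ)/def2-SVP//B3LYP-D3(BJ)/def2-SVP in the gas phase, in electronic energy, between the separate, relaxed molecules of the two sides.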